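One bond to make and one to break in what we have on the board, `C[C:10]#[N+:1][CH-:2]/[C:7](C)=[C:3](/c1ccc(Br)cc1)[CH3:9]>>C/[CH:10]=[N:1]/[CH:2]=[C:7](/C)[C:3](c1ccc(Br)cc1)=[CH2:9]`: H9-C10 forms and H9-C9 breaks.

As drawn, from left to right, this step is a [1,6] shift of hydrogen from a methyl group, cis to the dipole on the far carbon of the vinyl group, to the nitrile carbon of a C-vinyl nitrile ylide, giving a 2-azatriene.

Let us read the left side slowly. C9 is a methyl carbon on C3, and C3 also carries the bromophenyl ring. C3 is double-bonded to C7, which carries a methyl group of its own and is joined to C2. C2 bears the formal minus charge and its neighbour N1 the formal plus. N1 is triple-bonded to C10, the carbon that closes the chain and carries the remaining methyl group. Walking from C9 through C3, C7, C2 and N1 to C10, we count six atoms.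

On the right side, the former H9 stands on C10 and the formal charges are gone. The drawing asks for a reorganised chain as well: C9-C3 rises to a double bond, C7-C2 rises to a double bond, C3-C7 drops to a single bond, and N1-C10 drops from a triple to a double bond.

What do we want to know? How high is the saddle point on the way from C9 to C10? How far does that number differ from level to level? And what reaction energy comes with it?

We optimise the saddle point and the minima on both sides at B3LYP-D3(BJ)/def2-SVP, and each other level is a single point on those structures. One convention for everything that comes: here the level is B3LYP-D3(BJ)/def2-SVP in the gas phase, energies are told in electronic energy and a barrier is measured from the reactant at its lowest located minimum, save where something else is named. The geometry's own level gives a barrier of 11.3 kcal/mol at B3LYP-D3(BJ)/def2-SVP in the gas phase, in electronic energy, above the reactant at its lowest located minimum. Keeping its functional and taking the other basis set, we have a barrier of 11.2 kcal/mol at B3LYP-D3(BJ)/6-31G(d)//B3LYP-D3(BJ)/def2-SVP in the gas phase, in electronic energy, above the reactant at its lowest located minimum. On that basis set, a second functional gives a barrier of 13.4 kcal/mol at M06-2X/6-31G(d)//B3LYP-D3(BJ)/def2-SVP in the gas phase, in electronic energy, above the reactant at its lowest located minimum. Back on the basis set we started from, a third functional brings a barrier of 11.8 kcal/mol at ωB97X-D/def2-SVP//B3LYP-D3(BJ)/def2-SVP in the gas phase, in electronic energy, above the reactant at its lowest located minimum.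

Now the reaction energies, in the same order of levels. We begin with a -21.5 kcal/mol reaction energy at B3LYP-D3(BJ)/def2-SVP in the gas phase, in electronic energy, between the reactant and the product, each at its lowest located minimum. The next entry on the board is a -23.0 kcal/mol reaction energy at B3LYP-D3(BJ)/6-31G(d)//B3LYP-D3(BJ)/def2-SVP in the gas phase, in electronic energy, between the reactant and the product, each at its lowest located minimum. Then we write down a -24.5 kcal/mol reaction energy at M06-2X/6-31G(d)//B3LYP-D3(BJ)/def2-SVP in the gas phase, in electronic energy, between the reactant and the product, each at its lowest located minimum. The list closes with a -23.6 kcal/mol reaction energy at ωB97X-D/def2-SVP//B3LYP-D3(BJ)/def2-SVP in the gas phase, in electronic energy, between the reactant and the product, each at its lowest located minimum.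

Let us now set each barrier beside the one from the geometry's own level, taking the levels in the order we used. For the other basis set, in electronic energy in the gas phase, the change from B3LYP-D3(BJ)/def2-SVP to B3LYP-D3(BJ)/6-31G(d)//B3LYP-D3(BJ)/def2-SVP moves the barrier, counted from the reactant at its lowest located minimum, by 0.1 kcal/mol: the two values count as about the same. For the second functional, in electronic energy in the gas phase, the change from B3LYP-D3(BJ)/def2-SVP to M06-2X/6-31G(d)//B3LYP-D3(BJ)/def2-SVP raises the barrier, counted from the reactant at its lowest located minimum, by 2.1 kcal/mol. For the third functional, in electronic energy in the gas phase, the change from B3LYP-D3(BJ)/def2-SVP to ωB97X-D/def2-SVP//B3LYP-D3(BJ)/def2-SVP moves the barrier, counted from the reactant at its lowest located minimum, by 0.5 kcal/mol: the two values count as about the same.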